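Let us put the two molecules on the board and read what is drawn. Here is the first reaction: `C[C:3]([CH3:8])=[C:5](C)[C:2](c1ccc(C#N)cc1)=[O:6]>>C[C:3](=[CH2:8])/[C:5](C)=[C:2](/c1ccc(C#N)cc1)[OH:6]`. C2 carries the carbonyl oxygen O6, the chain atom C5 and a 4-cyanophenyl ring. The second reactant is `C[C:3]([CH3:8])=[C:5](C)[C:2](=[O:6])C(C)C`, and there C2 carries an isopropyl group in the ring's place. The one change sits directly on C2, an atom of the reacting chain. C8 is a methyl carbon on C3, and H8 travels from C8 to O6. H8-C8 breaks and H8-O6 forms. Along the chain, C2-O6 drops to a single bond, C5-C2 rises to a double bond, C3-C5 drops to a single bond and C8-C3 rises to a double bond.

What would one expect from these structures? The forecaster reasoned that an aryl ring on C2 could conjugate with the pi system stretching along the chain. It reasoned that the cyano group would make that ring a better acceptor for charge gathering on the oxygen side. The isopropyl group was thought to be a mild donor that would favour the carbonyl form and offer the developing enol no conjugation. The forecaster expected the aryl member to start from a less stabilized ketone and to gain stabilization at the transition state. The forecaster expected the 4-cyanophenyl member to have the lower barrier, and it judged how wide the gap between the members would be.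

For the calculation, energies are given in electronic energy at ωB97M-V/def2-TZVP//B3LYP-D3(BJ)/def2-SVP in the gas phase and a barrier is counted from the reactant at its lowest located minimum, unless something else is named. The blind forecast that the 4-cyanophenyl member would have the lower barrier does not hold: the barrier in electronic energy above the reactant at its lowest located minimum at ωB97M-V/def2-TZVP//B3LYP-D3(BJ)/def2-SVP in the gas phase for the 4-cyanophenyl member, 31.5 kcal/mol, is higher than that for the isopropyl member, 29.6 kcal/mol. As to the size of the gap, the blind forecast of 2.0 kcal/mol for the gap by which the 4-cyanophenyl member would lie below the other, both barriers taken in electronic energy above the reactant at its lowest located minimum at ωB97M-V/def2-TZVP//B3LYP-D3(BJ)/def2-SVP in the gas phase, came out 3.9 kcal/mol too large. Now we swap the isopropyl group on C2 for the 4-cyanophenyl ring: the barrier in electronic energy above the reactant at its lowest located minimum at ωB97M-V/def2-TZVP//B3LYP-D3(BJ)/def2-SVP in the gas phase of the 4-cyanophenyl member lies 1.9 kcal/mol above that of the isopropyl member.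

Next we look at the transition state of each member, one bond at a time. Bond orders are Wiberg bond orders in the IAO basis and charges are IAO charges, at B3LYP-D3(BJ)/def2-SVP. The moving hydrogen is where we begin, at the oxygen on C2 and at the methyl carbon C8. H8-C8 and H8-O6 are about equally far along at the transition state of the 4-cyanophenyl member, and H8-C8 and H8-O6 are about equally far along at the transition state of the isopropyl member. Across the pair, the two members are about the same in the share of its change in bond order that H8-O6 has made, the share of its change in bond order that H8-C8 has made, the charge on H8, the charge on C8 and the charge on O6, all at the transition state. As for the place of the saddle point on the path, the transition state is central in both members.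

Now the products, `C=C(C)/C(C)=C(\O)c1ccc(C#N)cc1` and `C=C(C)/C(C)=C(\O)C(C)C`, where the step ends: the reaction energy in electronic energy between the reactant and the product, each at its lowest located minimum at ωB97M-V/def2-TZVP//B3LYP-D3(BJ)/def2-SVP in the gas phase for the isopropyl member, 9.9 kcal/mol, and that for the 4-cyanophenyl member, 10.0 kcal/mol, are about the same. One closing comparison sets the two barriers side by side once more: the barrier in electronic energy above the reactant at its lowest located minimum at B3LYP-D3(BJ)/def2-SVP in the gas phase for the 4-cyanophenyl member, 27.6 kcal/mol, is higher than that for the isopropyl member, 26.1 kcal/mol.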